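What bonds change in the rearrangement `C[Si](C)(C)C/[CH:1]=[CH:6]/[O:7][CH2:3][CH:5]=[CH2:8]>>C[Si](C)(C)C[C@@H:1]([CH2:8][CH:5]=[CH2:3])[CH:6]=[O:7]`, and how high is its barrier?

The ring of atoms in which the bonds change is made up of C1, C6, O7, C3, C5 and C8: at the saddle point these reacting atoms form a ring of six atoms with the shape of a boat. As drawn, the reactant is an allyl vinyl ether. Its vinyl part is the double bond between C1 and C6: C1 carries the trimethylsilylmethyl group and C6 carries O7. Its allyl part begins at O7 with the methylene carbon C3, continues to C5 and ends in the double bond to the terminal methylene carbon C8. Read along the chain, the atoms run C1, C6, O7, C3, C5, C8, and the two ends of this chain, C1 and C8, are unconnected in the reactant.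

The two structures give the bond changes. C1-C8 forms, and this new bond joins the two ends of the chain. O7-C3 breaks, and this separates the oxygen from the allyl part. C6-O7 rises to a double bond: C6 is now an aldehyde carbon and O7 its oxygen. C3-C5 rises to a double bond, and C3 is now the terminal methylene carbon of an alkene. C1-C6 drops to a single bond, and C5-C8 drops to a single bond. All six changes belong to the same step. The allyl part is now attached through its other end: C8, terminal in the reactant, is the methylene carbon bound to C1. In the product C1 carries a hydrogen, the trimethylsilylmethyl group, the aldehyde carbon C6 and the allyl chain through C8. These are four different groups, so C1 is a stereocentre.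

No structure was relaxed in a solvent: each number there rests on single points at the gas-phase geometries and is set against the gas phase; energies are electronic, at B3LYP-D3(BJ)/def2-SVP, the barrier counted from the minimum at the reactant end of the path; 0.5 kcal/mol or less counts as about the same. For this step the calculation finds a barrier of 29.3 kcal/mol in the gas phase. The conductor-like model lowers the barrier by 1.5 kcal/mol in acetonitrile and lowers it by 0.8 kcal/mol in toluene. SMD lowers the barrier by 1.3 kcal/mol in acetonitrile and lowers it by 0.8 kcal/mol in toluene. Which of the two continuum models is used, the conductor-like one or SMD, moves the barrier by no more than 0.5 kcal/mol for either solvent. By charge is meant the IAO charge. The labelled atoms are the chain atoms C1, C6, O7, C3, C5 and C8 as drawn, and the bonds that change at them are C1-C8, O7-C3, C6-O7, C3-C5, C1-C6 and C5-C8. At the transition state the labelled atoms bear 0.20 e more charge, signs aside, than at the reactant end of the path. In every 100 steps computed alike whose labelled atoms bear over 0.10 e more charge, signs aside, at the transition state, acetonitrile in the conductor-like model lowers the barrier in 64, raises it in 15 and leaves it about the same in 21: this step belongs to the 64 with the lower barrier; in SMD acetonitrile lowers this step's barrier.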